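`CN1CCc2nc(C(=O)[NH:8][C@H:4]3[C@H:1]([CH2:7]NC(=O)c4ccc(Cl)s4)[CH2:2][CH2:6][CH2:5][CH2:3]3)sc2C1`

Two amide arms sit beside the moving part. N8 on C4 is an amide nitrogen whose carbonyl leads to a thiazole, and that thiazole is fused to a further ring holding a methylated nitrogen. C7 on the adjacent C1 is a methylene that leads through a second amide to a chlorothiophene. The whole molecule is `CN1CCc2nc(C(=O)[NH:8][C@H:4]3[C@H:1]([CH2:7]NC(=O)c4ccc(Cl)s4)[CH2:2][CH2:6][CH2:5][CH2:3]3)sc2C1`. No bond forms or breaks: this is a cyclohexane ring passing out of its chair. The atoms C4, C3, C5, C6, C2 and C1 form that ring, and the bond C1-C4 joins the pair of substituted centres. C3, C5, C6 and C2 carry only hydrogen, and each of the arms rides on the ring through the bonds C4-N8 and C1-C7. The origin of energies and coordinates is the neural network potential OrbMol v2. The drawing leaves several matters open. Do the arms begin axial or equatorial? What shape does the ring reach at the far end of the step? How deep is the pucker along the way? How high does the barrier lie, and where does the end of the step lie on the energy scale?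

N8 on C4 is equatorial and C7 on C1 is equatorial in the starting chair. A chair lies at the start and a twist-boat at the end. The ring's puckering amplitude reads 0.58 Å at the saddle, against 0.56 Å in the chair and 0.79 Å in the twist-boat.

The zero is the starting form, with gas-phase electronic energy. The path from the chair to the twist-boat passes a saddle point 10.3 kcal/mol above the start. The path was traced from one initial conformer. The second minimum sits 4.3 kcal/mol above the first. The potential stands in for ωB97M-V/def2-TZVPD. The twist-boat sits behind 6.0 kcal/mol for the reverse step. The step ends before the other chair, which was not calculated.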